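What is the barrier of the reaction `COC(=O)[C:8]#[N+:3][S-:4].CO/[CH:5]=[CH:1]/C=O>>COC(=O)[C:8]1=[N:3][S:4][C@@H:1](C=O)[C@@H:5]1OC` in each of two kinds of calculation, and what allowance does it give for a next step of its class?

A methyl ester group sits on C8, and C8 is joined by a triple bond to N3. N3 carries a formal positive charge and is joined to S4, a terminal sulfur with a formal negative charge. In the alkene, a methoxy group sits on C5 and a formyl group on C1. Each of these two carbons also bears one hydrogen, and the two groups are drawn trans across the C5-C1 double bond. As drawn, from left to right, this step is a 1,3-dipolar cycloaddition of a nitrile sulfide to an alkene.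

Two bonds form. C8-C5 joins the ester-bearing carbon of the nitrile sulfide to the methoxy-bearing carbon of the alkene. S4-C1 joins the terminal sulfur to the formyl-bearing carbon. N3 takes no new partner. Of the bonds already present, C8-N3 drops to a double bond and C5-C1 drops to a single bond. The ester, methoxy and formyl groups take no part in these changes, and nothing leaves either molecule.

The product `COC(=O)[C:8]1=[N:3][S:4][C@@H:1](C=O)[C@@H:5]1OC` has a new five-membered ring of three carbons, one nitrogen and one sulfur, and it carries no formal charges. C1 now bears S4, the formyl group and a hydrogen. C5 now bears C8, the methoxy group and a hydrogen. Both C1 and C5 are drawn as stereocentres.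

The geometries come from B3LYP-D3(BJ)/def2-SVP; the barriers, electronic energies in the gas phase, count from the separated molecules. At M06-2X/def2-TZVP this step's barrier is 11.1 kcal/mol, at ωB97M-V/def2-TZVP 9.3 kcal/mol: a move by -1.8 kcal/mol. That move has a median of -1.4 kcal/mol in its class (453 steps computed alike) and runs from -2.0 kcal/mol to -0.9 kcal/mol in eight of ten: this step lies inside that span. For a next step of this class computed alike: add the class's median to the barrier at M06-2X/def2-TZVP and allow for 0.6 kcal/mol: so near the sum came to the barrier at ωB97M-V/def2-TZVP in eight of ten or more of these steps. For this step the sum is 9.7 kcal/mol and the barrier at ωB97M-V/def2-TZVP 9.3 kcal/mol: 0.4 kcal/mol apart, within the allowance.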